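The reactant `C/[CH:3]=[C:1](O)\[C:8](C)=[N:6]\C` is a chain of four reacting atoms. N6 carries a methyl group and is doubly bonded to C8, which carries a methyl group of its own. C8 is singly bonded to C1, the carbon that holds the hydroxyl group, and C1 is doubly bonded to C3, a carbon with one hydrogen and one methyl group. The product `C[C:8]1=[C:1](O)[CH:3](C)[N:6]1C` holds the same four atoms in a ring. As drawn, C3-N6 forms. C1-C3 drops to a single bond, C1-C8 rises to a double bond, and C8-N6 drops to a single bond. The reacting atoms make up a ring of four at the transition state.

From the structures alone, the forecaster pictured a four-electron ring closure in which the ends of the chain would twist so that their lobes could overlap. The forecaster reasoned that an open conjugated chain would be exchanged for a small ring that keeps only one double bond, so that the product should lie well above the reactant. It reasoned that a closure so costly in energy should pass through a transition state resembling the product. The forecaster argued that the path should have no intermediate and no second phase, since only one bond forms and the shift of the double bonds would accompany it continuously. The barrier was expected to reflect both the cost of the twist and the cost of building the ring.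

Two conventions are needed to follow the path. On energies, unless something else is named, an energy here is an electronic energy at B3LYP-D3(BJ)/def2-SVP in the gas phase, and a barrier is counted from the minimum at the reactant end of the path. On bonding, by bond order is meant the Wiberg bond order in the IAO basis.

What there is to look at in the molecule along the way is the contact between the two ends of the chain. Where does the top of the profile lie, and how does the new bond stand there? The calculation finds that at 54% of the stretch of the path in which the bonds change the electronic energy at B3LYP-D3(BJ)/def2-SVP in the gas phase is 46.4 kcal/mol above the minimum at the reactant end of the path, with C3-N6 at 2.09 Å (bond order 0.54). On the position of that point: the blind forecast that the transition state would be late does not hold: judged by how far the bond changes have come, the transition state is central.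

The height of the climb is the next question. The calculation gives a barrier of 46.4 kcal/mol in electronic energy above the minimum at the reactant end of the path at B3LYP-D3(BJ)/def2-SVP in the gas phase. Single-point energies on the same geometries give a barrier of 48.1 kcal/mol in electronic energy above the minimum at the reactant end of the path at ωB97M-V/def2-TZVP//B3LYP-D3(BJ)/def2-SVP in the gas phase. On the height: the blind forecast of 42.0 kcal/mol for the barrier in electronic energy above the minimum at the reactant end of the path at B3LYP-D3(BJ)/def2-SVP in the gas phase came out 4.4 kcal/mol too low.

Beyond the top, the thing to watch is again the distance between C3 and N6, now near the product end of the stretch. The calculation finds that at 95% of the stretch of the path in which the bonds change the electronic energy at B3LYP-D3(BJ)/def2-SVP in the gas phase is 28.1 kcal/mol above the minimum at the reactant end of the path, with C3-N6 at 1.66 Å (bond order 0.88).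

There remains the form of the profile between its two ends. On that question, the blind forecast that the path would run in one stage holds: the path runs in one stage.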